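Notes to self on `CO[C:7]([O:6][C@H:5](C(N)=O)[CH:9]=[CH2:2])=[CH2:4]>>CO[C:7](=[O:6])[CH2:4][CH2:2]/[CH:9]=[CH:5]/C(N)=O`. Start with what sits where in `[CH2:2]=[CH:9][C@H:5]([O:6][C:7](=[CH2:4])OC)C(N)=O`. C7 carries a methoxy group, the methylene end C4 and the ether oxygen O6. O6 is bonded to C5, and C5 bears the carboxamide group and the vinyl unit made of C9 and C2. Reading across to `CO[C:7](=[O:6])[CH2:4][CH2:2]/[CH:9]=[CH:5]/C(N)=O`: C4-C2 forms and O6-C5 breaks. C7-O6 rises to a double bond, and so does C5-C9. C4-C7 drops to a single bond, and so does C9-C2. At the transition state the reacting atoms make a ring of six atoms, a chair.

The forecaster reasoned that the methoxy group on C7 should ease the loosening of O6-C5 and so bring the barrier under that of an unsubstituted analogue. It thought the carboxamide on C5 would give no real help with the cleavage but would be tolerated. For the reaction energy, the forecaster argued that trading a carbon-carbon pi bond and a carbon-oxygen sigma bond for a carbonyl pi bond and a carbon-carbon sigma bond should pay off strongly. It expected an added gain from the new alkene lying next to the amide.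

Convention before any energy: unless something else is named, an energy here is an electronic energy at ωB97M-V/def2-TZVP on geometries from B3LYP-D3(BJ)/def2-SVP in the gas phase, and a barrier is counted from the reactant at its lowest located minimum. For the saddle point the calculation gives a barrier in electronic energy above the reactant at its lowest located minimum at ωB97M-V/def2-TZVP//B3LYP-D3(BJ)/def2-SVP in the gas phase that comes to 24.6 kcal/mol. On that barrier, the blind forecast of 24.0 kcal/mol for the barrier in electronic energy above the reactant at its lowest located minimum at ωB97M-V/def2-TZVP//B3LYP-D3(BJ)/def2-SVP in the gas phase came out 0.6 kcal/mol too low, which counts as a hit. Across the whole step there is a reaction energy in electronic energy between the separate, relaxed molecules of the two sides at ωB97M-V/def2-TZVP//B3LYP-D3(BJ)/def2-SVP in the gas phase that comes to -37.0 kcal/mol. The blind forecast of -27.0 kcal/mol for the reaction energy in electronic energy between the separate, relaxed molecules of the two sides at ωB97M-V/def2-TZVP//B3LYP-D3(BJ)/def2-SVP in the gas phase came out 10.0 kcal/mol too high.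

Now the kinds of energy, one after another. Going from electronic energy to electronic energy with zero-point energy at B3LYP-D3(BJ)/def2-SVP in the gas phase lowers the barrier, counted from the reactant at its lowest located minimum, by 1.1 kcal/mol. Going from electronic energy to enthalpy at B3LYP-D3(BJ)/def2-SVP in the gas phase lowers the barrier, counted from the reactant at its lowest located minimum, by 1.4 kcal/mol. Next kind, with a reminder for later.

The free energy of activation is the gap in free energy between the saddle point and the starting minimum, the quantity that enters a rate expression.

Here I note a barrier in free energy (harmonic, 1 atm) above the reactant at its lowest located minimum at ωB97M-V/def2-TZVP//B3LYP-D3(BJ)/def2-SVP in the gas phase that comes to 24.4 kcal/mol. With the other treatment of the soft vibrations there is a barrier in free energy (low modes after Grimme, 1 atm) above the reactant at its lowest located minimum at ωB97M-V/def2-TZVP//B3LYP-D3(BJ)/def2-SVP in the gas phase that comes to 23.9 kcal/mol. After the change of standard state the entry is a barrier in free energy (low modes after Grimme, 1 M) above the reactant at its lowest located minimum at ωB97M-V/def2-TZVP//B3LYP-D3(BJ)/def2-SVP in the gas phase that comes to 23.9 kcal/mol.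

Then the starting point of the count. Counting from the other zero, the path's own end, the result is a barrier in electronic energy above the minimum at the reactant end of the path at ωB97M-V/def2-TZVP//B3LYP-D3(BJ)/def2-SVP in the gas phase that comes to 20.3 kcal/mol.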